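`CC[C@@H:5]1[CH2:7][C:2](C(F)(F)F)=[N:1]1>>CC/[CH:5]=[N:1]/[C:2](C(F)(F)F)=[CH2:7]`

`CO[C@H:5]1[CH2:7][C:2](C(F)(F)F)=[N:1]1>>CO/[CH:5]=[N:1]/[C:2](C(F)(F)F)=[CH2:7]`

As drawn, from left to right, either reaction is a four-electron ring opening of a 1-azetine.

Both reactions start from one ring skeleton and run through one bond change. Each reactant is a four-membered ring of one nitrogen and three carbons, with a carbon-nitrogen double bond inside the ring. By the labels of the drawing, N1 is double-bonded to C2, C2 carries a trifluoromethyl group and is bonded to the ring methylene C7, and C7 is bonded to C5, itself bonded to N1. C5 bears one hydrogen and one further group. In the ethyl member and the methoxy member alike, C7-C5 breaks and the ring opens. C7-C2 rises to a double bond, N1-C5 rises to a double bond, and C2-N1 drops to a single bond. The one group that is changed sits directly on C5, an atom that loses a bond: the ethyl member has an ethyl group there, attached through carbon, and the methoxy member has a methoxy group, attached through oxygen. Each product is an open chain with C7 as a terminal methylene, and with C5 as a carbon bearing one hydrogen and the ethyl or methoxy group.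

At 1.0 kcal/mol or less a gap counts as too close to call; electronic energy and the level B3LYP-D3(BJ)/def2-SVP apply to every barrier here; the geometries come from the gas phase for both media; either member's barrier starts from the reactant at its lowest located minimum. In the gas phase, the ethyl member has a barrier of 31.1 kcal/mol and the methoxy member one of 21.5 kcal/mol: the two lie 9.6 kcal/mol apart, and the methoxy member has the lower barrier. The ethyl member's barrier stands at 31.1 kcal/mol and the methoxy member's at 21.5 kcal/mol in a conductor-like polarizable continuum model of acetonitrile: the two lie 9.6 kcal/mol apart, and the methoxy member has the lower barrier. Going from the gas phase to the conductor-like model of acetonitrile, the barrier of the ethyl member moves by 0.0 kcal/mol, that of the methoxy member by 0.0 kcal/mol; the gap, the methoxy member's barrier less the ethyl member's, stays at -9.6 kcal/mol: unchanged to the tenth. With 399 pairs of 336 reactions of this class counted, the sizes of the moves have these medians: 0.4 kcal/mol for a barrier, 0.4 kcal/mol for a gap; for eight of ten gaps the move is 0.9 kcal/mol or less; the order that is called in the gas phase, in 266 pairs, stands in the conductor-like model of acetonitrile in 248, is turned round in none and is too close to call in 18; the count takes in this pair too. For a further pair of this class, the gap in the conductor-like model of acetonitrile is usually found within 0.9 kcal/mol of the gap in the gas phase; a barrier by itself moves by 0.4 kcal/mol in the median, no further than a gap (0.4 kcal/mol); these numbers leave aside how near the continuum model comes to the truth. This pair's gap moves by 0.0 kcal/mol, within the allowance of 0.9 kcal/mol; the pair's order holds: the methoxy member has the lower barrier in the gas phase and in the conductor-like model of acetonitrile.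

How often such an estimate holds was counted on some computed cases of the class; for further cases it may hold less often.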